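`[Ru:1]<-1([Cl:4])(=[CH2:6])(<-[CH2:5]=[CH:3]1C[C@@H](c1cccn1C)Nc1ccc(Cl)cc1)([Cl:2])<-[C]1N(c2c(C)cc(C)cc2C)CCN1c1c(C)cc(C)cc1C`

Our organic partner is a terminal alkene, the C3-C5 unit, held side-on by Ru1. C5 is the bare methylene end of that alkene, and C3 carries a side chain that ends in a methylpyrrole ring and a para-chloroanilino group on one stereocentre. On the board we draw the step, a ruthenium methylidene alkene complex going to a ruthenacyclobutane: `[Ru:1]<-1([Cl:4])(=[CH2:6])(<-[CH2:5]=[CH:3]1C[C@@H](c1cccn1C)Nc1ccc(Cl)cc1)([Cl:2])<-[C]1N(c2c(C)cc(C)cc2C)CCN1c1c(C)cc(C)cc1C>>[Ru:1]1(<-[C]2N(CCN2c2c(cc(cc2C)C)C)c2c(C)cc(C)cc2C)([Cl:2])([Cl:4])[C@H:3](C[C@H](Nc2ccc(Cl)cc2)c2cccn2C)[CH2:5][CH2:6]1`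

The step is a cycloaddition of a bound alkene to a ruthenium-carbon double bond. We now read the metal's surroundings off the drawing. At the start Ru1 carries a dimesityl imidazolidinylidene carbene and two chloride ligands, and the methylidene carbon C6 sits on Ru1 by a double bond. Both mesityl groups hang from the nitrogens of the carbene ring, and the side chain on C3 keeps its amine hydrogen and its stereocentre throughout. As drawn, C6-C5 forms; the side-on hold of the alkene gives way to a bond from C3 to Ru1. The ring we end up with runs through Ru1, C3, C5 and C6, and at the finish C3 also holds the side chain.

The drawing leaves us several questions. How far have C6 and C5 come together at the top? How much does the alkene unit stretch on the way? Does C5 let go of the metal entirely? Do the chlorides hold their line across Ru1 while the ring forms? What does the climb cost, and where does the step end up?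

Both geometries and energies were produced by a neural network potential named OrbMol v2; OrbMol v2 imitates ωB97M-V/def2-TZVPD, and a small network taught at this level on like steps corrected energies and geometries alike. The complex was taken as a singlet throughout.

We take the carbon framework first. At the top C6-C5 is 2.11 Å, at the finish 1.57 Å. C3-C5 runs from 1.36 Å through 1.41 Å at the top to 1.60 Å. Ru1-C6 runs from 1.80 Å at the outset to 1.83 Å at the top and to 1.94 Å at the finish.

Now we turn to the contacts with Ru1. At the top Ru1-C3 is 2.12 Å, at the finish 1.94 Å. At the top Ru1-C5 is 2.29 Å, at the finish 2.20 Å. At the end C5 is within reach of Ru1, a contact that is not drawn. The angle C6-Ru1-C3 reads 96° at the top, against 106° at the outset and 89° at the finish. The angle Cl4-Ru1-Cl2 is 178° at the outset, 180° at the top and 176° at the finish.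

That leaves the energies, and we write them beside the three shapes on the board.

The zero is the starting minimum, in gas-phase electronic energy. The climb from the alkene complex to the top costs an activation barrier of 1.3 kcal/mol. The barrier comes from a single initial conformer. The second minimum sits 7.0 kcal/mol below the first. The ruthenacyclobutane sits behind a return barrier of 8.3 kcal/mol. In one direction, forward or back, the barrier is near the method's error. Zero-point energy is left out of the electronic energies.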